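Let us start with what the forecaster could see: the drawn structures and the bonds that change, with no energy and no length from the calculation. We put the same step on the board: `C/[N+:3]([CH2-:5])=[CH:7]/[C:4](C)=O.c1cc(C[C:1]#[CH:2])co1>>C[N:3]1[CH2:5][CH:2]=[C:1](Cc2ccoc2)[C@H:7]1[C:4](C)=O`.

The step drawn here, read from left to right, is a 1,3-dipolar cycloaddition of an azomethine ylide to an alkyne.

Partner A is `[CH2-:5]/[N+:3](C)=[CH:7]\[C:4](C)=O`, which bears N3, C4, C5 and C7, and partner B is `[CH:2]#[C:1]Cc1ccoc1`, which bears C1 and C2.

Let us read the drawing slowly. In partner A, N3 bears a methyl group and the formal positive charge. C5 is a methylene end with the formal negative charge, and N3 is double-bonded to C7. C7 carries an acetyl group, whose carbonyl carbon is C4. In partner B, C2 is the terminal carbon of the alkyne, and C1 carries a methylene link to a furan ring. Two bonds form: C7-C1 and C5-C2. C1-C2 is drawn triple in partner B and double in the product, and N3-C7 is drawn double in partner A and single in the product. The product is drawn with a five-membered ring that holds one nitrogen.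

Now the forecaster's reasoning. The forecaster reasoned that the acetyl group should draw electron density from C7 and leave the ylide less reactive. It expected the alkyne to be a stiff partner, with only the furylmethyl group on it. Against that, the forecaster reasoned that the charge-separated ylide should be reactive by nature and that the step should release a great deal of energy. From that balance the forecaster inferred one figure for the barrier above the complex of the two partners.

The forecaster thought of C5 as the nucleophilic carbon and of C2 as the open terminal carbon of the alkyne. It expected C5-C2 to be the shorter forming bond at the transition state. It reasoned that C7-C1 should be longer, with the acetyl group on one end and the furylmethyl group on the other. The forecaster expected an early transition state because the product should lie far below the partners and both distances should stay long.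

We turn to the calculation, and we need a convention on the board: what follows is electronic energy at ωB97M-V/def2-TZVP on geometries from B3LYP-D3(BJ)/def2-SVP in the gas phase, with each barrier counted from the complex of the two partners, wherever nothing else is named. Tracing the path from the complex, we see that along the path the bonds change in one stage. The overall balance of the step comes to a -62.4 kcal/mol reaction energy in electronic energy between the minima at the two ends of the path at ωB97M-V/def2-TZVP//B3LYP-D3(BJ)/def2-SVP in the gas phase.

How high is the top of the climb? The calculation places it at a barrier of 11.2 kcal/mol in electronic energy above the complex of the two partners at ωB97M-V/def2-TZVP//B3LYP-D3(BJ)/def2-SVP in the gas phase. The blind forecast of 14.0 kcal/mol for the barrier in electronic energy above the complex of the two partners at ωB97M-V/def2-TZVP//B3LYP-D3(BJ)/def2-SVP in the gas phase came out 2.8 kcal/mol too high.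

What does it cost each partner to reach that shape? Both have to deform on the way up, and the electronic distortion energy of partner A at B3LYP-D3(BJ)/def2-SVP in the gas phase, 8.7 kcal/mol, and that of partner B, 9.0 kcal/mol, are about the same. When they meet, we have an electronic interaction energy of -17.2 kcal/mol between the two distorted partners at the transition state at B3LYP-D3(BJ)/def2-SVP in the gas phase.

Where do the frontier orbitals of the separate partners sit? Partner A has the HOMO of partner A at -5.2 eV at B3LYP-D3(BJ)/def2-SVP and the LUMO of partner A at -1.3 eV at B3LYP-D3(BJ)/def2-SVP. Partner B has the HOMO of partner B at -6.4 eV at B3LYP-D3(BJ)/def2-SVP and the LUMO of partner B at 0.1 eV at B3LYP-D3(BJ)/def2-SVP. We can draw the two crossings as arrows between these levels. The gap from the HOMO of partner A to the LUMO of partner B at B3LYP-D3(BJ)/def2-SVP, 5.4 eV, is larger than the gap from the HOMO of partner B to the LUMO of partner A at B3LYP-D3(BJ)/def2-SVP, 5.1 eV.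

Now the geometry at the top. The transition state on this path is s-cis: the oxygen of the carbonyl group on C7 lies on the same side of its bond to C7 as the double bond from C7 to N3. How long are the new bonds there? The optimised structure has C5-C2 at 2.25 Å at the transition state. The forecast of 2.15 Å for C5-C2 came out 0.10 Å too short, which counts as a hit. The other new bond stands at C7-C1 at 2.57 Å. The forecast of 2.45 Å for C7-C1 came out 0.12 Å too short, which counts as a hit. For scale, we write beside them what the finished ring has: C5-C2 at 1.50 Å at the product end of the path and C7-C1 at 1.52 Å.

How far have the electrons moved? The bond orders are of Wiberg's kind, in the IAO basis and the charges are IAO charges, at B3LYP-D3(BJ)/def2-SVP. Among the bonds already present in the partners, we note a bond order of 2.57 for C1-C2 at the transition state, a bond order of 1.18 for C7-C4 and a bond order of 1.38 for C5-N3. For the new bonds, the bond order of C7-C1 at the transition state, 0.18, is smaller than that of C5-C2, 0.30. Counted as progress, C7-C1 has made 18% of its change in bond order at the transition state, and C5-C2 has made 29% of its change in bond order. On average the two forming bonds stand at 23% of their change in bond order. The calculation also reports a synchronicity of 0.76 at the transition state.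

On the look of the transition state as a whole, the blind forecast that the transition state would be early holds: the transition state is early.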